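In `CCC[C:2]#[N+:1][CH-:4]/[C:7](C1CC1)=[N:5]/C>>CCC[c:2]1[n:1][cH:4][c:7](C2CC2)[n:5]1C` the bond to be made is C2-N5, and no bond is drawn as breaking. The reactant carries a propyl group on C2, a cyclopropyl group on C7 and a methyl group on N5. N1 bears a formal positive charge and C4 a formal negative charge. The open chain runs C2, N1, C4, C7, N5, and joining its ends closes the ring. The drawn product holds a five-membered ring. Other drawn bonds change as well: C2-N1 is triple in the reactant, C7-N5 is double there, and both end as ring bonds of the product. C4-C7, single in the reactant, gains double-bond character.

The step drawn here, read from left to right, is a ring closure of a C-imidoyl nitrile ylide to an imidazole.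

How high is the saddle point on this path? From which zero is that height counted? How far does the number move when the level changes, and when a medium is added? Each answer below describes one and the same saddle point, and the discussion takes them in turn.

Throughout, unless something else is named, an energy here is an electronic energy at ωB97M-V/def2-TZVP on geometries from B3LYP-D3(BJ)/def2-SVP in the gas phase and a barrier is counted from the reactant at its lowest located minimum. The closure of C2-N5 meets a 1.1 kcal/mol barrier in electronic energy above the reactant at its lowest located minimum at ωB97M-V/def2-TZVP//B3LYP-D3(BJ)/def2-SVP in the gas phase.

One molecule reacts here, and the count can start at two places on its energy surface. The review of this case therefore has to name the zero each time. The other starting point enters with a 1.1 kcal/mol barrier in electronic energy above the minimum at the reactant end of the path at ωB97M-V/def2-TZVP//B3LYP-D3(BJ)/def2-SVP in the gas phase.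

Now the level of theory, with the geometries held fixed. What does each level give for this saddle point? In the calculation, one set of structures, the saddle point and the minima on both sides as optimised at B3LYP-D3(BJ)/def2-SVP, gives a barrier in electronic energy above the reactant at its lowest located minimum in the gas phase of 2.2 kcal/mol at B3LYP-D3(BJ)/def2-SVP, 2.1 kcal/mol at PBE0-D3(BJ)/def2-SVP, 1.5 kcal/mol at ωB97X-D/6-311+G(d,p) and 1.1 kcal/mol at ωB97M-V/def2-TZVP. Set against the level of the geometries themselves, in electronic energy in the gas phase, the change from B3LYP-D3(BJ)/def2-SVP to PBE0-D3(BJ)/def2-SVP//B3LYP-D3(BJ)/def2-SVP moves the barrier, counted from the reactant at its lowest located minimum, by 0.1 kcal/mol: the two values count as about the same. A further comparison of that kind concerns the range-separated functional with the larger basis: in electronic energy in the gas phase, the change from B3LYP-D3(BJ)/def2-SVP to ωB97X-D/6-311+G(d,p)//B3LYP-D3(BJ)/def2-SVP moves the barrier, counted from the reactant at its lowest located minimum, by 0.7 kcal/mol: the two values count as about the same.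

Does a continuum medium move the count? Two solvents enter, each under two models. The barrier, counted from the reactant at its lowest located minimum, moves by 0.8 kcal/mol on the way from the gas phase into a conductor-like polarizable continuum model of acetonitrile, at B3LYP-D3(BJ)/def2-SVP, in electronic energy: the two values count as about the same. Under the second model of that solvent, the barrier, counted from the reactant at its lowest located minimum, moves by 0.9 kcal/mol on the way from the gas phase into the SMD (solvation model based on density) continuum model of acetonitrile, at B3LYP-D3(BJ)/def2-SVP, in electronic energy: the two values count as about the same. Turning to the other solvent, the barrier, counted from the reactant at its lowest located minimum, moves by 0.4 kcal/mol on the way from the gas phase into a conductor-like polarizable continuum model of toluene, at B3LYP-D3(BJ)/def2-SVP, in electronic energy: the two values count as about the same. Its second model adds that the barrier, counted from the reactant at its lowest located minimum, moves by 0.5 kcal/mol on the way from the gas phase into the SMD (solvation model based on density) continuum model of toluene, at B3LYP-D3(BJ)/def2-SVP, in electronic energy: the two values count as about the same.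

Where does the step lead? The path ends with a reaction energy that comes to -60.4 kcal/mol in electronic energy between the minima at the two ends of the path at B3LYP-D3(BJ)/def2-SVP in the gas phase. It also carries a reaction energy that comes to -67.7 kcal/mol in electronic energy between the minima at the two ends of the path at ωB97M-V/def2-TZVP//B3LYP-D3(BJ)/def2-SVP in the gas phase.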